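I read the drawing first: `CC[C:8](=[O:6])[CH-:7][N+:2]#[C:1]COC>>CC[c:8]1[o:6][c:1](COC)[n:2][cH:7]1`. C1 is triple-bonded to N2 and carries the methoxymethyl group. N2 bears the positive charge. C7 is next to it, with one hydrogen and the negative charge. C8 stands on the other side of C7, and it carries the ethyl group and the double bond to O6. The chain runs O6, C8, C7, N2, C1, so O6 and C1 are its two ends. One bond forms as drawn, C1-O6, and it closes that chain. The product has a five-membered ring.

As drawn, from left to right, this step is a ring closure of a C-acyl nitrile ylide to an oxazole.

That settles what I am looking at. Now I list what is open. How high is the saddle point between the two ends? From where do I count it? Does the number move when I change the level on the same structures? Does it move with the medium? Where does the step end?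

I need an energy now, and I set my convention once. Here the level is ωB97M-V/def2-TZVP//B3LYP-D3(BJ)/def2-SVP in the gas phase, energies are told in electronic energy and a barrier is measured from the reactant at its lowest located minimum, save where something else is named. I take the reactant as my zero and commit to it. The calculation gives a barrier of 2.2 kcal/mol above the reactant at its lowest located minimum, in electronic energy at ωB97M-V/def2-TZVP//B3LYP-D3(BJ)/def2-SVP in the gas phase.

The reactant end of the path is a starting point of its own. I count from there next. That count comes to a barrier of 2.2 kcal/mol above the minimum at the reactant end of the path, in electronic energy at ωB97M-V/def2-TZVP//B3LYP-D3(BJ)/def2-SVP in the gas phase.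

Now I keep the geometries and change only the level. One set of structures, the saddle point and the minima on both sides as optimised at B3LYP-D3(BJ)/def2-SVP, gives a barrier in electronic energy above the reactant at its lowest located minimum in the gas phase of 3.5 kcal/mol at B3LYP-D3(BJ)/def2-SVP, 2.7 kcal/mol at B3LYP-D3(BJ)/6-31G(d), 3.6 kcal/mol at ωB97X-D/def2-SVP, 3.4 kcal/mol at ωB97X-D/def2-TZVP and 2.2 kcal/mol at ωB97M-V/def2-TZVP. Each of these values has a shift against the level of the geometry itself. I take the shifts in turn. With B3LYP-D3(BJ)/def2-SVP as the reference, B3LYP-D3(BJ)/6-31G(d)//B3LYP-D3(BJ)/def2-SVP moves the barrier, counted from the reactant at its lowest located minimum, by no more than 0.8 kcal/mol, in electronic energy in the gas phase: the two values count as about the same. Next comes the second comparison: with B3LYP-D3(BJ)/def2-SVP as the reference, ωB97X-D/def2-SVP//B3LYP-D3(BJ)/def2-SVP moves the barrier, counted from the reactant at its lowest located minimum, by no more than 0.1 kcal/mol, in electronic energy in the gas phase: the two values count as about the same. The third comparison is of the same form: with B3LYP-D3(BJ)/def2-SVP as the reference, ωB97X-D/def2-TZVP//B3LYP-D3(BJ)/def2-SVP moves the barrier, counted from the reactant at its lowest located minimum, by no more than 0.1 kcal/mol, in electronic energy in the gas phase: the two values count as about the same.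

The surroundings are my last variable, and I change them one model at a time. The barrier, counted from the reactant at its lowest located minimum, moves by 0.5 kcal/mol on the way from the gas phase into a conductor-like polarizable continuum model of toluene, at B3LYP-D3(BJ)/def2-SVP, in electronic energy: the two values count as about the same. I switch the model and keep the solvent: the barrier, counted from the reactant at its lowest located minimum, moves by 1.0 kcal/mol on the way from the gas phase into the SMD (solvation model based on density) continuum model of toluene, at B3LYP-D3(BJ)/def2-SVP, in electronic energy: the two values count as about the same. Then I change the solvent: the barrier, counted from the reactant at its lowest located minimum, moves by 1.0 kcal/mol on the way from the gas phase into a conductor-like polarizable continuum model of acetonitrile, at B3LYP-D3(BJ)/def2-SVP, in electronic energy: the two values count as about the same. One model remains: the barrier, counted from the reactant at its lowest located minimum, rises by 1.2 kcal/mol on the way from the gas phase into the SMD (solvation model based on density) continuum model of acetonitrile, at B3LYP-D3(BJ)/def2-SVP, in electronic energy.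

That leaves the end of the step, the ring itself.

The step has a -44.4 kcal/mol reaction energy between the minima at the two ends of the path, in electronic energy at ωB97M-V/def2-TZVP//B3LYP-D3(BJ)/def2-SVP in the gas phase.

The path shows a -35.6 kcal/mol reaction energy between the minima at the two ends of the path, in electronic energy at B3LYP-D3(BJ)/def2-SVP in the gas phase.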